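Start with what the forecaster could see, and what stayed hidden. It had the drawn structures, the list of bonds that change, the method and the medium. It had no energy, no length and no bond order. You are in the same position for the next few minutes, so look at the reactant `C[C:1]1([N:9]=[C:3]=O)[O:5][C:6]1(C)[CH3:2]` with me. C1, O5 and C6 make up a three-membered ring. C1 also carries N9, and N9 is tied to C3, the carbon of the isocyanate group. C6 carries the methyl carbon C2. In the product `C/[C:1](=[N:9]/[C:3](=O)[CH3:2])[C:6](C)=[O:5]` the ring is gone. What has to happen on the way? C1-O5 breaks, C2-C6 breaks, and C2-C3 forms. The methyl group leaves one end of the molecule and arrives at the other, and the chain C2, C6, C1, N9, C3 tells you the distance it has to bridge.

How did the forecaster reason from there? The forecaster pictured the ring bond at C1 opening heterolytically with help from the lone pair on N9, and it thought that O5 would take on alkoxide character. The forecaster reasoned that this oxygen would then push the methyl group off C6 as an anion-like fragment, to be caught by C3. It expected the transfer across several atoms to be geometrically awkward and costly. It also expected the separated charges to find no stabilisation in the chosen medium, so the barrier should be high. For the geometry, the forecaster thought that the ring bond would be stretched a long way by the time of the saddle point, and that the bond from the methyl group to C6 would be only partly broken. With one change advanced and the other midway, it guessed a central transition state.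

Now to the optimised saddle point, where the reacting atoms form a ring of six. Begin with the methyl group's old bond. The reactant minimum has C2-C6 at 1.51 Å at the reactant end of the path, and the saddle point has C2-C6 at 1.95 Å at the transition state. On this distance, the forecast of 1.98 Å for C2-C6 was 0.03 Å too long, which counts as a hit. What about the ring bond? It starts with C1-O5 at 1.41 Å at the reactant end of the path and the calculation finds C1-O5 at 2.15 Å at the transition state. The forecast of 2.30 Å for C1-O5 was 0.15 Å too long, which counts as a hit.

Lengths tell you where the atoms are; how much bonding remains is a separate question. A word on definitions: the charges are IAO charges and the bond orders are of Wiberg's kind, in the IAO basis, at B3LYP-D3(BJ)/def2-SVP. For the ring bond, C1-O5 has covered 79% of the way to its product bond order at the transition state. For the methyl group's old bond, C2-C6 has covered 47% of the way to its product bond order, and for its new one, C2-C3 has covered 33% of the way to its product bond order. Where does that leave the saddle point along the path? The computed bond orders say that on average the three forming and breaking bonds stand at 53% of their change in bond order. As to its position, the blind forecast that the transition state would be central holds: the transition state is central.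

How high is the climb? You need the convention before the number: barriers are counted from the minimum at the reactant end of the path; unless something else is named they are given in electronic energy, in the gas phase, at M06-2X/def2-TZVP//B3LYP-D3(BJ)/def2-SVP. The path over this saddle point has a barrier in electronic energy above the minimum at the reactant end of the path at M06-2X/def2-TZVP//B3LYP-D3(BJ)/def2-SVP in the gas phase that comes to 76.2 kcal/mol. For this height, the blind forecast of 39.0 kcal/mol for the barrier in electronic energy above the minimum at the reactant end of the path at M06-2X/def2-TZVP//B3LYP-D3(BJ)/def2-SVP in the gas phase was 37.2 kcal/mol too low.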